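We have three bonds to watch in `CO[Si:9]C.Fc1ccc([SiH3:1])cc1>>CO[Si@H:9](C)[SiH2:1]c1ccc(F)cc1`: Si9-Si1 forms, Si9-H1 forms, and Si1-H1 breaks. The step drawn here, read from left to right, is an insertion of a silylene into the Si-H bond of a hydrosilane.

Let us read the structures. Si9 starts with two neighbours, the oxygen of a methoxy group and the carbon of a methyl group. Si1 starts with a para-fluorophenyl group and three hydrogens, H1 among them. In the product Si9 has four neighbours: that oxygen, that carbon, the former H1 and Si1. Si1 keeps its ring and two hydrogens. So H1 leaves Si1 and ends up on Si9, and the two silicon atoms end up joined to each other.

We can put three questions on the board. How high is the saddle point between these two ends? From which starting point do we count it? And how far does the number move when we change the method and keep the structures?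

We need one convention for everything that comes next: energies are given in electronic energy at ωB97M-V/def2-TZVP//B3LYP-D3(BJ)/def2-SVP in the gas phase and a barrier is counted from the separated molecules, unless something else is named. On that footing, the saddle point stands at a 7.7 kcal/mol barrier in electronic energy above the separated molecules at ωB97M-V/def2-TZVP//B3LYP-D3(BJ)/def2-SVP in the gas phase.

The two partners also form a complex, the minimum at the reactant end of the path, and we can take that minimum as our zero. Starting there, we write down a 12.8 kcal/mol barrier in electronic energy above the complex of the two partners at ωB97M-V/def2-TZVP//B3LYP-D3(BJ)/def2-SVP in the gas phase.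

How far apart do the two zeros lie? Counted from the complex of the two partners the barrier in electronic energy at B3LYP-D3(BJ)/def2-SVP in the gas phase is 8.4 kcal/mol higher than counted from the separated molecules. The depth of the complex is no sharp number here: in a double-zeta basis close partners borrow each other's basis functions, and that lowers both the complex and the transition state by a few kcal/mol against the separated molecules.

Now we turn to the method, with the structures held fixed. What does each level give for this one saddle point? Side by side, the barrier in electronic energy above the separated molecules in the gas phase, always with the saddle point and the minima on both sides as optimised at B3LYP-D3(BJ)/def2-SVP, comes to 7.4 kcal/mol at B3LYP-D3(BJ)/def2-SVP, 8.6 kcal/mol at ωB97X-D/6-311+G(d,p), 7.5 kcal/mol at ωB97X-D/def2-SVP and 7.7 kcal/mol at ωB97M-V/def2-TZVP.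

Two shifts go on the board next, each measured against the level of the geometry. In electronic energy in the gas phase, the change from B3LYP-D3(BJ)/def2-SVP to ωB97X-D/6-311+G(d,p)//B3LYP-D3(BJ)/def2-SVP raises the barrier, counted from the separated molecules, by 1.2 kcal/mol. Beside it, in electronic energy in the gas phase, the change from B3LYP-D3(BJ)/def2-SVP to ωB97X-D/def2-SVP//B3LYP-D3(BJ)/def2-SVP moves the barrier, counted from the separated molecules, by 0.1 kcal/mol: the two values count as about the same.

Where does the step lead? The path has a reaction energy of -33.2 kcal/mol in electronic energy between the minima at the two ends of the path at B3LYP-D3(BJ)/def2-SVP in the gas phase. The step shows a reaction energy of -34.4 kcal/mol in electronic energy between the minima at the two ends of the path at ωB97M-V/def2-TZVP//B3LYP-D3(BJ)/def2-SVP in the gas phase.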